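The forecaster saw the two drawn structures, the list of bonds that change, the level of theory and the medium, and no number from the calculation. The step itself is `[NH2+]=[CH:1][NH:3][O-:9].N[CH:7]=O>>N[C:7](=O)[CH:1](N)[NH:3][OH:9]`, and partner A is `[NH2+]=[CH:1][NH:3][O-:9]`, which bears C1, N3 and O9, and partner B is `N[CH:7]=O`, which bears C7 and H7. As drawn, partner A carries a formal positive charge on its terminal nitrogen and a formal negative charge on O9, with N3 standing between C1 and O9. Partner B has its hydrogen H7 on the carbonyl carbon C7. In the product C7 is bonded to C1 and the former H7 sits on O9. Two bonds form, C1-C7 and O9-H7, and C7-H7 breaks. The reacting atoms C1, N3, O9, H7 and C7 make up a ring of five atoms at the transition state.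

From these structures the forecaster reasoned that C1 would be an electrophilic carbon and that O9 would be a basic end. The forecaster argued that H7 would be pulled off as a proton by O9 while C7 would have to attack C1. To the forecaster the ring looked cramped, so that the hydrogen could not lie in a straight line between the atom it leaves and the atom it joins. It reasoned that the bond from C7 to H7 should be strong and should lack the helpful polarisation. The forecaster concluded that the climb should be demanding, and it thought that the charged ends of partner A would keep it from being worse. For the geometry the forecaster pictured the hydrogen roughly midway in its transfer, and it expected H7 to be somewhat closer to C7 than to O9, although its own forecast lengths put H7 slightly closer to O9. The forecaster judged that a partly advanced hydrogen transfer and a partly advanced carbon-carbon bond should place the saddle point centrally along the path.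

The geometry comes before the energies. In the optimised complex the bond that must break starts from a C7-H7 distance of 1.12 Å at the reactant end of the path. At the saddle point the calculation finds a C7-H7 distance of 1.51 Å at the transition state. On this length, the forecast of 1.35 Å for C7-H7 was 0.16 Å too short. The new bond to oxygen stands at an O9-H7 distance of 1.14 Å, on the way to an O9-H7 distance of 0.98 Å at the product end of the path. The blind forecast of 1.30 Å for O9-H7 at the transition state was 0.16 Å too long. The guess that H7 would be closer to C7 than to O9 did not hold. The carbon-carbon contact shows a C1-C7 distance of 2.32 Å, against a C1-C7 distance of 1.54 Å at the product end of the path.

How far each bond has come is a matter of bond orders, and here bond orders are Wiberg bond orders in the IAO basis and charges are IAO charges, at B3LYP-D3(BJ)/def2-SVP. By that count C7-H7 has made 58% of its change in bond order at the transition state, and O9-H7 has made 61% of its change in bond order. For the third bond, C1-C7 has made 29% of its change in bond order. Across the set, on average the three forming and breaking bonds stand at 49% of their change in bond order. Concerning the position of the saddle point along the path, the blind forecast that the transition state would be central holds: this is a central transition state.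

The height of the saddle point remains. As a convention, what follows is electronic energy at ωB97M-V/def2-TZVP on geometries from B3LYP-D3(BJ)/def2-SVP in the gas phase wherever nothing else is named, with each barrier counted from the complex of the two partners. The end of the path lies at a reaction energy of -16.6 kcal/mol in electronic energy between the minima at the two ends of the path at ωB97M-V/def2-TZVP//B3LYP-D3(BJ)/def2-SVP in the gas phase. A second functional on the same geometries yields a barrier of 30.2 kcal/mol in electronic energy above the complex of the two partners at M06-2X/def2-TZVP//B3LYP-D3(BJ)/def2-SVP in the gas phase. The reference level of this discussion gives a barrier of 29.3 kcal/mol in electronic energy above the complex of the two partners at ωB97M-V/def2-TZVP//B3LYP-D3(BJ)/def2-SVP in the gas phase. Set against that figure, the blind forecast of 30.0 kcal/mol for the barrier in electronic energy above the complex of the two partners at ωB97M-V/def2-TZVP//B3LYP-D3(BJ)/def2-SVP in the gas phase was 0.7 kcal/mol too high, which counts as a hit.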